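We have one step on the board this morning, and we read it from left to right: `C/[N+:3]([CH2-:8])=[CH:6]\c1ccc(F)cc1.C[C:1]#[C:7]Br>>C[N:3]1[CH2:8][C:7](Br)=[C:1](C)[C@@H:6]1c1ccc(F)cc1`. The forecaster reasoned that the ylide on the left carried no withdrawing group and would therefore be a high-lying, strongly nucleophilic dipole. As drawn, from left to right, this step is a 1,3-dipolar cycloaddition of an azomethine ylide to an alkyne. Partner A is `[CH2-:8]/[N+:3](C)=[CH:6]/c1ccc(F)cc1`, which bears N3, C6 and C8, and partner B is `C[C:1]#[C:7]Br`, which bears C1 and C7.

Let us read the atoms off the drawing. N3 stands between C6 and C8 and bears a methyl group. C6 carries the fluorinated aryl ring, while C8 is a bare methylene end. On the alkyne, C1 bears the methyl group and C7 bears the bromine. Two new carbon-carbon bonds form, C6-C1 and C8-C7, and a five-membered ring closes around N3.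

The forecaster judged that neither the methyl group nor the bromine would activate the alkyne much, but that the bromine would polarise the triple bond and make C7 the more electrophilic end. On the other partner, C8 should be the more nucleophilic and the more accessible end. The forecaster expected the distance at C8-C7 to be clearly shorter than the distance at C6-C1. C6-C1 would have to join an aryl-bearing carbon to a methyl-bearing carbon, and the forecaster reasoned that its orbital matching would be weaker. The forecaster assumed that a dipole this reactive would add readily, and that the strong exothermicity of the ring closure would ease the barrier. The transition state should then resemble the separated reactants more than the ring. The forecaster concluded that the position would be early.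

Let us go to the saddle point and take the forming bonds one at a time. The optimised structure has C8-C7 at 2.49 Å at the transition state. The forecast of 2.25 Å for C8-C7 is 0.24 Å shorter than the calculated value. Across the ring we read C6-C1 at 2.73 Å. The forecast of 2.55 Å for C6-C1 is 0.18 Å shorter than the calculated value. For scale, the finished ring carries C6-C1 at 1.52 Å at the product end of the path and C8-C7 at 1.50 Å.

Now the energetics, and with them the convention for the board: energies are given in enthalpy at PBE0-D3(BJ)/def2-TZVP//B3LYP-D3(BJ)/def2-SVP in the gas phase and a barrier is counted from the separated molecules, unless something else is named. For the whole step the calculation gives a -92.0 kcal/mol reaction energy at PBE0-D3(BJ)/def2-TZVP//B3LYP-D3(BJ)/def2-SVP in the gas phase, in enthalpy, between the separate, relaxed molecules of the two sides. For the crossing itself we write down a 3.9 kcal/mol barrier at PBE0-D3(BJ)/def2-TZVP//B3LYP-D3(BJ)/def2-SVP in the gas phase, in enthalpy, above the complex of the two partners. The same saddle point then gets a second figure, a -0.5 kcal/mol barrier at PBE0-D3(BJ)/def2-TZVP//B3LYP-D3(BJ)/def2-SVP in the gas phase, in enthalpy, above the separated molecules. The blind forecast of 14.0 kcal/mol for the barrier in enthalpy above the separated molecules at PBE0-D3(BJ)/def2-TZVP//B3LYP-D3(BJ)/def2-SVP in the gas phase lies 14.5 kcal/mol over the calculated value. The minus sign means that the saddle point lies below the separated molecules, which first bind to a complex 4.4 kcal/mol below them.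

What does the saddle point ask of each partner? We find an electronic distortion energy of partner A of 2.7 kcal/mol at B3LYP-D3(BJ)/def2-SVP in the gas phase and an electronic distortion energy of partner B of 7.1 kcal/mol at B3LYP-D3(BJ)/def2-SVP in the gas phase. Set against these on the board is an electronic interaction energy of -12.9 kcal/mol between the two distorted partners at the transition state at B3LYP-D3(BJ)/def2-SVP in the gas phase. For the frontier orbitals, the gap from the HOMO of partner B to the LUMO of partner A at B3LYP-D3(BJ)/def2-SVP, 5.8 eV, is larger than the gap from the HOMO of partner A to the LUMO of partner B at B3LYP-D3(BJ)/def2-SVP, 4.6 eV.

Our remaining question is how far the bonds have come, and we fix the terms with care: bond orders are Wiberg bond orders in the IAO basis and charges are IAO charges, at B3LYP-D3(BJ)/def2-SVP. For the new bonds, the bond order of C8-C7 at the transition state, 0.18, is larger than that of C6-C1, 0.12. The bonds of the old skeleton show C6-N3 with a bond order of 1.29 at the transition state, C8-N3 with a bond order of 1.37 and C1-C7 with a bond order of 2.60. In terms of progress, C6-C1 stands at 12% of its change in bond order, and C8-C7 stands at 17% of its change in bond order. Over the pair, the two forming bonds have made 15% of their change in bond order on average. The calculation also assigns a synchronicity of 0.82 at the transition state, and along the path the bonds change in one stage. Now the position of the saddle point on the path. The blind forecast that the transition state would be early holds: the transition state is early.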